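Which bonds change when this ring ketone gives up carbon monoxide, and how high is the barrier?

Begin with the structures as drawn, where the groups on and next to the reacting atoms can be read off: `C[C@H:3]1[C:5](=[O:9])[CH2:4][CH:7]=[C:2]1c1ccc(Cl)cc1>>C/[CH:3]=[C:2](\c1ccc(Cl)cc1)[CH:7]=[CH2:4].[C-:5]#[O+:9]`. As drawn, from left to right, this step is a cheletropic loss of carbon monoxide from a cyclic ketone to a diene.

The reactant is a five-membered ring whose atoms run C5, C4, C7, C2, C3 and back to C5. C5 is the carbonyl carbon, double-bonded to O9, and its two ring neighbours are the methylene carbon C4 and the methine carbon C3. C3 carries a methyl group and one hydrogen, and it is a stereocentre. C2 carries a phenyl ring with a chlorine para to the point of attachment; it is joined to C3 on one side and by a double bond to C7 on the other. C7 bears one hydrogen and is bonded to C4, so each alkene carbon has one saturated carbon between it and the carbonyl: C3 for C2, C4 for C7.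

Two bonds break, C3-C5 and C4-C5, and both of them are bonds of the carbonyl carbon. C5 leaves the ring with O9 as carbon monoxide, and C5-O9 becomes a triple bond, drawn with a negative formal charge on C5 and a positive one on O9. In the remaining carbon chain, C3-C2 rises to a double bond, C7-C4 rises to a double bond, and C2-C7 drops to a single bond. C3, C4 and C7 keep the hydrogens they have. The diene has C4 as a methylene end and C3 as a double-bond carbon bearing the methyl group, and the aryl ring stays on C2.

Barriers from the reactant at its lowest located minimum, in electronic energy, in the gas phase, on geometries optimised at B3LYP-D3(BJ)/def2-SVP. The barrier of this step: 53.5 kcal/mol at M06-2X/def2-TZVP; 55.6 kcal/mol at ωB97M-V/def2-TZVP; the move, +2.1 kcal/mol. That move has a median of +2.4 kcal/mol in its class (378 steps computed alike) and runs from +2.0 kcal/mol to +2.7 kcal/mol in eight of ten: this step lies inside that span. For a next step of this class computed alike: add the class's median to the barrier at M06-2X/def2-TZVP and allow for 0.4 kcal/mol: so near the sum came to the barrier at ωB97M-V/def2-TZVP in eight of ten or more of these steps. For this step too the sum came within the allowance: 55.9 kcal/mol, 0.3 kcal/mol from its barrier at ωB97M-V/def2-TZVP.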